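`c1coc([C:4]2=[CH:3][CH2:7][N:5]=[N:6][CH2:1]2)c1>>c1coc([C:4]([CH:3]=[CH2:7])=[CH2:1])c1.[N:6]#[N:5]`

`[CH:3]1=[CH:4][CH2:1][N:6]=[N:5][CH2:7]1>>[CH:3]([CH:4]=[CH2:1])=[CH2:7].[N:6]#[N:5]`

The two reactions drawn here belong to one class: read from left to right, each is a retro-Diels-Alder loss of dinitrogen from a 3,6-dihydropyridazine to a diene.

What stays the same in the 2-furyl member and the hydrogen member is the ring: each reactant is a six-membered ring of four carbons and two nitrogens. The atoms run round it in one order in both, C1, C4, C3, C7, N5, N6, with a carbon-carbon double bond between C3 and C4 and a nitrogen-nitrogen double bond between N5 and N6. C1 and C7 are the two methylene carbons, each joined to one nitrogen. Two bonds break, C1-N6 and C7-N5, and no new bond joins atoms that were apart. C1-C4 rises to a double bond, C3-C7 rises to a double bond, C4-C3 drops to a single bond, and N5-N6 rises to a triple bond. The one group that is changed stands on C4: a 2-furyl group, a five-membered ring with one oxygen, in the 2-furyl member, and a hydrogen in the hydrogen member. C4 is an end of C1-C4 and of C4-C3, and it lies next to C1, an atom that loses a bond. The products are dinitrogen, from N5 and N6, and an open-chain diene with C1, C4, C3, C7 as its carbon chain, which bears the 2-furyl group on C4 in the 2-furyl member.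

The numbers compared are electronic energies at B3LYP-D3(BJ)/def2-SVP; a barrier means, for both members, the height above the reactant at its lowest located minimum; no structure is optimised anew in the solvent model: the geometries are the gas-phase ones; gaps of 1.0 kcal/mol or less are left uncalled.

In the gas phase, the 2-furyl member has a barrier of 10.5 kcal/mol and the hydrogen member one of 9.3 kcal/mol: the two lie 1.2 kcal/mol apart, and the hydrogen member has the lower barrier.

In a conductor-like polarizable continuum model of toluene one finds a barrier of 11.6 kcal/mol for the 2-furyl member and of 10.4 kcal/mol for the hydrogen member: the two lie 1.2 kcal/mol apart, and the hydrogen member has the lower barrier.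

The change from the gas phase to the conductor-like model of toluene moves the 2-furyl member's barrier by +1.1 kcal/mol and the hydrogen member's by +1.1 kcal/mol: taken as the hydrogen member's barrier less the 2-furyl member's, the gap is -1.2 kcal/mol before the change and after, no move to the tenth.

With 315 pairs of 253 reactions of this class counted, 1.1 kcal/mol is the median size of a barrier's move and 0.2 kcal/mol that of a gap's; eight of ten gaps move by 0.4 kcal/mol or less; 144 of the pairs have a gap that is called in the gas phase: in the conductor-like model of toluene the order is kept in 127 of these, turned round in none and too close to call in 17; the count holds this pair too.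

If a further pair of this class is in question, the gap in the gas phase carries over to the conductor-like model of toluene as it is, within 0.4 kcal/mol in eight cases of ten; a barrier by itself moves by 1.1 kcal/mol in the median, at least twice as far as a gap (0.2 kcal/mol); what is counted is how the change of medium carries through a pair, not the error of the continuum model.

With 0.0 kcal/mol, the move of this pair's gap lies within the 0.4 kcal/mol that eight of ten keep; the hydrogen member has the lower barrier in the gas phase and in the conductor-like model of toluene alike: the order holds.

How often such an estimate holds was counted on some computed cases of the class; for further cases it may hold less often.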